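Here is your step, and as we read it, keep your eye on the groups that sit on and next to its reacting atoms: `C[C:5](C)(O[C:2](O)=[O:4])[C:1](=O)O>>C[C:5]1(C)O[C:2]1(O)[O:4][C:1](=O)O`.

In this step, as in every member of its class, a carbon-carbon bond forms, a carbon-oxygen bond forms, a carbon-carbon bond breaks and a carbon-oxygen double bond becomes a single bond; the members are steps that start from one molecule, all from two public data sets and recomputed here. In the steps of one class the same bonds change and the same ones share an atom; the members have at most 10 non-hydrogen atoms.

What sits on C5 in the reactant? You find two methyl groups, an oxygen and a carboxylic acid group, whose carbon is C1, and you find no hydrogen on C5. That oxygen links C5 to C2. What does C2 carry besides? It has a hydroxyl group and the doubly bonded O4, which makes it the carbon of a carbonic acid monoester group. C1 has its own doubly bonded oxygen and its own hydroxyl group. You are looking at one molecule with two carbonyl carbons around C5: C1 is bonded to it directly, and C2 is attached through the oxygen.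

Which bonds change? C5-C1 breaks. C5-C2 forms, and C1-O4 forms in the same step, while C2-O4 drops to a single bond. Where are the reacting atoms at the saddle point? There they form a ring of four atoms: C5, C2, O4 and C1.

What is new in the product? You now have a three-membered ring made of C5, C2 and the linking oxygen. C2 now bears O4 along with its hydroxyl group, and O4 bridges C2 and C1. C1 has become the carbon of a new carbonic acid monoester group.

Counted from the minimum at the reactant end of the path: electronic energies, gas phase, geometries from B3LYP-D3(BJ)/def2-SVP throughout. Between B3LYP/def2-SVP and B3LYP-D3(BJ)/def2-SVP this step's barrier moves by +0.4 kcal/mol: from 94.5 kcal/mol to 94.9 kcal/mol. Of its class 119 steps are computed alike: for them that move has a median of -0.1 kcal/mol, and eight of ten lie between -1.0 kcal/mol and +0.4 kcal/mol: this step lies at the upper edge of that span. A small median move, -0.1 kcal/mol: the allowance is what to mind; what carries over to a next step computed alike is the barrier at B3LYP/def2-SVP plus the class's median, with an allowance of 0.9 kcal/mol, as an estimate of the barrier at B3LYP-D3(BJ)/def2-SVP: of the steps counted, eight of ten or more bear that out. If nothing is added, this step's barrier at B3LYP/def2-SVP is 0.4 kcal/mol off the one at B3LYP-D3(BJ)/def2-SVP; the class's median added gives a sum of 94.4 kcal/mol, 0.5 kcal/mol away: within the allowance; on this step the median added makes the miss larger, not smaller. This step is one of the 119 steps counted.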